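A: Start with the drawing of the methoxymethyl member: `COC[C:5]1=[CH:8][CH:3]=[CH:1][C@@:2]1(C)[C:4](=O)OC`. C2 carries a methyl group and the ester group, whose carbon is C4. The varied group sits on C5, a ring neighbour of C2. C1, the other ring neighbour of C2, carries a hydrogen.

B: And what happens to it?

A: The step as drawn is `COC[C:5]1=[CH:8][CH:3]=[CH:1][C@@:2]1(C)[C:4](=O)OC>>COC[C:5]1=[C:2](C)[C@H:1]([C:4](=O)OC)[CH:3]=[CH:8]1`. C4-C2 breaks and C4-C1 forms. Around the ring, C1-C3 and C8-C5 drop to single bonds, while C3-C8 and C2-C5 rise to double bonds.

B: What is the other member?

A: It is `CO[C:4](=O)[C@:2]1(C)[CH:1]=[CH:3][CH:8]=[C:5]1OC`, with a methoxy group on C5. There the oxygen stands directly on the ring, whereas the methoxymethyl group puts a methylene between ring and oxygen. The change sits next to C2, an atom whose bond to C4 breaks.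

B: From the structures, what would one expect?

A: The forecaster reasoned that the ring oxygen would feed a lone pair into the pi system developing at the transition state. It expected the methoxymethyl group to behave as a plain alkyl group. The forecaster concluded that the methoxy member would have the lower barrier. The forecaster expected the gap to stay limited since the substituent would stand one position removed from the atoms exchanging the ester. What follows is electronic energy at ωB97M-V/def2-TZVP on geometries from B3LYP-D3(BJ)/def2-SVP in the gas phase, with each barrier counted from the reactant at its lowest located minimum, wherever nothing else is named. The blind forecast that the methoxy member would have the lower barrier does not hold: the barrier in electronic energy above the reactant at its lowest located minimum at ωB97M-V/def2-TZVP//B3LYP-D3(BJ)/def2-SVP in the gas phase for the methoxy member, 33.0 kcal/mol, is higher than that for the methoxymethyl member, 31.6 kcal/mol. As to the size of the gap, the blind forecast of 2.0 kcal/mol for the gap by which the methoxy member would lie below the other, both barriers taken in electronic energy above the reactant at its lowest located minimum at ωB97M-V/def2-TZVP//B3LYP-D3(BJ)/def2-SVP in the gas phase, came out 3.4 kcal/mol too large.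

B: Going from one member to the other, what does the barrier show?

A: The barrier in electronic energy above the reactant at its lowest located minimum at ωB97M-V/def2-TZVP//B3LYP-D3(BJ)/def2-SVP in the gas phase of the methoxymethyl member lies 1.4 kcal/mol below that of the methoxy member.

B: Now the transition states. The group stands on C5, bonded to C2, so which bonds do we ask about?

A: C4-C2, and then C4-C1. The bond orders are of Wiberg's kind, in the IAO basis and the charges are IAO charges, at B3LYP-D3(BJ)/def2-SVP. The transition state is central in both members. The two members are about the same in the share of its change in bond order that C4-C1 has made, the share of its change in bond order that C4-C2 has made, the charge on C4 and the charge on C1, all at the transition state.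

B: And within the methoxy member?

A: C4-C1 and C4-C2 are about equally far along at the transition state of the methoxy member.

B: What about C2 itself, the atom beside the varied group?

A: The charge on C2 at the transition state of the methoxymethyl member, 0.01 e, is more positive than that at the transition state of the methoxy member, -0.02 e.

B: Where does the step end? In both products the group stands on C5, in the C2-C5 double bond.

A: The reaction energy in electronic energy between the reactant and the product, each at its lowest located minimum at ωB97M-V/def2-TZVP//B3LYP-D3(BJ)/def2-SVP in the gas phase for the methoxy member, 0.9 kcal/mol, is higher than that for the methoxymethyl member, -1.1 kcal/mol.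

B: And the barriers at the level of the geometries?

A: The barrier in electronic energy above the reactant at its lowest located minimum at B3LYP-D3(BJ)/def2-SVP in the gas phase for the methoxy member, 30.3 kcal/mol, and that for the methoxymethyl member, 30.1 kcal/mol, are about the same.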